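`C=[C:5]([NH2:3])[CH2:4][C:8]#N`

Student: The same enamine nitrile can either shift its cyanomethyl group or fall apart into two molecules; how high is each barrier, and what do the two saddle points look like?

Let us read the drawing before any energy. The reactant is `N#C[CH2:4][C:5](=[CH2:7])[NH2:3]`. C5 carries three things: the amino nitrogen N3, a double bond to the terminal methylene C7, and the methylene C4. C4 in turn bears the cyano group, whose carbon is called C8 in the second channel.

The fork looks like this. Channel 1 is `N#C[CH2:4][C:5](=[CH2:7])[NH2:3]>>N#C[CH2:4][CH2:7][C-:5]=[NH2+:3]`. Between reactant and product C4-C7 forms and C4-C5 breaks, and C5 is drawn in the product with a negative formal charge next to a positively charged N3. The reacting atoms C4, C5 and C7 form a ring of three atoms at the transition state. Channel 2 is `C=[C:5]([NH2:3])[CH2:4][C:8]#N>>C=[C:5]=[CH2:4].N#[C:8][NH2:3]`. There N3-C8 forms, while C4-C8 breaks and C5-N3 breaks, and the product side consists of two molecules, `C=[C:5]=[CH2:4]` and `N#[C:8][NH2:3]`. The reacting atoms N3, C5, C4 and C8 form a ring of four atoms at that transition state.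

What would one say from the structures alone? The forecaster reasoned that the product of channel 1 amounts to a carbene centre beside nitrogen, which should be expensive to build from a closed-shell alkene. It thought the amino group could help only late, and it judged the cyano-bearing carbon to be a poor migrating group. For channel 2 the forecaster argued that the products would be stable closed-shell molecules, and that the cyano carbon should receive the nitrogen lone pair readily. The forecaster expected that channel 2 would have the lower barrier, by a clear margin.

A word on conventions: barriers are counted from the reactant as the data set optimised it on its own; unless something else is named they are given in electronic energy, in the gas phase, at B3LYP-D3/TZVP. The energies are the RGD1 data set's own, at B3LYP-D3/TZVP; the set assigned each saddle point to its reaction with a trained classifier and reports no path followed from any of them at a DFT level; bond orders and charges are ours, at B3LYP-D3(BJ)/def2-SVP on the data set's geometries. On the ranking of the two barriers, the blind forecast that channel 2 would have the lower barrier does not hold: the barrier in electronic energy at B3LYP-D3/TZVP in the gas phase (above the reactant as the data set optimised it on its own) on channel 2, 91.7 kcal/mol, is higher than that on channel 1, 79.2 kcal/mol. The blind forecast of 12.0 kcal/mol for the gap by which channel 2 would lie below the other, both barriers taken in electronic energy at B3LYP-D3/TZVP in the gas phase (above the reactant as the data set optimised it on its own), came out 24.5 kcal/mol too large.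

Now each saddle point in turn. The three-atom ring has lengths of 2.09 Å for C4-C7 and 2.05 Å for C4-C5 at the transition state of channel 1. To speak of how much a bond has changed we need a definition: the bond orders are of Wiberg's kind, in the IAO basis, at B3LYP-D3(BJ)/def2-SVP on the data set's geometries. By that measure the two forming and breaking bonds have made 53% of their change in bond order on average at the transition state of channel 1. The product of this shift comes with a reaction energy of 33.5 kcal/mol in electronic energy at B3LYP-D3/TZVP in the gas phase (between the molecules of the two sides, each as the data set optimised it on its own) on channel 1.

The optimised four-atom ring shows lengths of 1.48 Å for N3-C8 and 1.73 Å for C4-C8 and 2.08 Å for C5-N3 at the transition state of channel 2. Here the three forming and breaking bonds have made 59% of their change in bond order on average. Among its three bonds, N3-C8 is further along than C4-C8 at the transition state of channel 2, and at the transition state of channel 2, C4-C8 is less advanced than C5-N3.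

Set the two side by side, one question at a time. Where does each saddle point sit between its two sides? The transition state is central in both channels. How evenly do the bonds share the change? The synchronicity at the transition state of channel 1, 0.87, and that at the transition state of channel 2, 0.83, are about the same. What about the product sides? The reaction energy in electronic energy at B3LYP-D3/TZVP in the gas phase (between the molecules of the two sides, each as the data set optimised it on its own) on channel 2, 37.9 kcal/mol, is higher than that on channel 1, 33.5 kcal/mol.

That leaves the barriers themselves. In the calculation channel 1 has the lower barrier of the two channels told here, and the barrier in electronic energy at B3LYP-D3/TZVP in the gas phase (above the reactant as the data set optimised it on its own) of channel 2 lies 12.5 kcal/mol above that of channel 1.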